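Which bonds are new on the product side of the step `C[N+:3](C)([CH2:2][C:9](C1CC1)=[CH2:1])[O-:7]>>C[N:3](C)[O:7][CH2:1][C:9](C1CC1)=[CH2:2]`, and which are gone? N3 carries a formal positive charge and bears two methyl groups, O7 and the methylene carbon C2, while O7 carries a formal negative charge. C2 is joined to C9, which bears a cyclopropyl group and is double-bonded to the terminal methylene carbon C1. As drawn, from left to right, this step is a [2,3]-Meisenheimer rearrangement of an allylic amine oxide. The left side is the molecule `[CH2:1]=[C:9]([CH2:2][N+:3](C)(C)[O-:7])C1CC1`, neutral overall, with its two formal charges on neighbouring atoms. The right side is `[CH2:2]=[C:9]([CH2:1][O:7][N:3](C)C)C1CC1`, in which no atom carries a formal charge. There O7 stands between N3 and C1. C1-O7 is the new bond, and C2-N3 is lost. C1-C9 drops to a single bond, and C9-C2 rises to a double bond. The three-carbon chain C1, C9, C2 is bound to nitrogen through C2 on the left side and to oxygen through C1 on the right side. C1 and C2 each have two hydrogens, and C9 between them has none. By reaction energy is meant the difference between the reactant and the product, each at its lowest located minimum; both levels are run on one set of geometries, from B3LYP-D3(BJ)/def2-SVP; the energies are electronic, in the gas phase. This step's reaction energy reads -15.9 kcal/mol at B3LYP-D3(BJ)/def2-SVP and -12.2 kcal/mol at ωB97M-V/def2-TZVP: a shift of +3.7 kcal/mol. For this class (91 counted steps), shifts run from +1.3 kcal/mol to +4.1 kcal/mol in eight cases of ten, with a median of +3.3 kcal/mol; this step is among those counted and lies inside that span. For a further step in this class, the reaction energy at ωB97M-V/def2-TZVP is estimated as the one at B3LYP-D3(BJ)/def2-SVP plus 3.3 kcal/mol, with a margin of 2.0 kcal/mol, as far as that span reaches from the median; what the margin covers is the shift's spread among the counted steps, not the error of either level; the margin, 2.0 kcal/mol, is more than half of the median's 3.3 kcal/mol: the rule tells which way the reaction energy shifts rather than by how much. On this step: -15.9 kcal/mol plus 3.3 kcal/mol gives -12.6 kcal/mol; at ωB97M-V/def2-TZVP the calculation gives -12.2 kcal/mol, 0.4 kcal/mol away, inside the margin; if the 3.3 kcal/mol is left out, the gap comes to 3.7 kcal/mol.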